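`[CH:3]#[N+:5][NH-:9].C/[CH:4]=[CH:1]/[N+](=O)[O-]`

At the saddle point the reacting atoms C3, N5, N9, C1 and C4 form a ring of five atoms. Three of them come from `C#[N+][NH-]`, written with labels as `[CH:3]#[N+:5][NH-:9]`: C3 is drawn with a triple bond to N5, and N5 is bonded to N9, which carries a hydrogen and the formal negative charge. The other two come from `C/[CH:4]=[CH:1]/[N+](=O)[O-]`, where the carbon-carbon double bond joins C4, which carries the methyl group, to C1, which carries the nitro group. As drawn, two bonds are made in this step: C3-C4 forms and N9-C1 forms. C3-N5 drops to a double bond, and C4-C1 drops to a single bond. The product `C[C@H]1C=NN[C@@H]1[N+](=O)[O-]` is a five-membered ring with the methyl and nitro groups on neighbouring carbon atoms.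

The saddle point and the minima on both sides were optimised at B3LYP-D3(BJ)/def2-SVP in the gas phase; every other level discussed below is a single point on those structures. How high is the barrier of this step, and how does the number differ between these levels? As a convention, energies are given in electronic energy at B3LYP-D3(BJ)/def2-SVP in the gas phase, unless something else is named, and a barrier is counted from the separated molecules.

The shifts are taken with the two levels that share the name of the geometry's own functional ahead of the other two. Set against B3LYP-D3(BJ)/def2-SVP, B3LYP/6-31G(d)//B3LYP-D3(BJ)/def2-SVP raises the barrier, counted from the separated molecules, by 5.3 kcal/mol, both in electronic energy in the gas phase (this shift includes the effect of dropping the dispersion correction). With the basis set of the geometry retained, set against B3LYP-D3(BJ)/def2-SVP, B3LYP/def2-SVP//B3LYP-D3(BJ)/def2-SVP raises the barrier, counted from the separated molecules, by 6.4 kcal/mol, both in electronic energy in the gas phase. For the next level, set against B3LYP-D3(BJ)/def2-SVP, PBE0-D3(BJ)/def2-SVP//B3LYP-D3(BJ)/def2-SVP moves the barrier, counted from the separated molecules, by 0.8 kcal/mol, which counts as about the same, both in electronic energy in the gas phase. For the remaining level, set against B3LYP-D3(BJ)/def2-SVP, PBE0-D3(BJ)/def2-TZVP//B3LYP-D3(BJ)/def2-SVP raises the barrier, counted from the separated molecules, by 1.2 kcal/mol, both in electronic energy in the gas phase.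

What these shifts show concerns this one saddle point and these levels only. As for the barriers themselves, the barrier in electronic energy above the separated molecules in the gas phase, always with the saddle point and the minima on both sides as optimised at B3LYP-D3(BJ)/def2-SVP, comes to 0.9 kcal/mol at B3LYP-D3(BJ)/def2-SVP, 6.2 kcal/mol at B3LYP/6-31G(d), 7.3 kcal/mol at B3LYP/def2-SVP, 0.1 kcal/mol at PBE0-D3(BJ)/def2-SVP and 2.2 kcal/mol at PBE0-D3(BJ)/def2-TZVP.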